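`C/C(C1CCC1)=[C:2]1\[CH2:3][C:9](=O)[O:7]1`

A methyl group and a cyclobutyl group share one alkene carbon, and that carbon is joined by a double bond to C2, a ring atom of the lactone in this reaction: `C/C(C1CCC1)=[C:2]1\[CH2:3][C:9](=O)[O:7]1>>CC(C1CCC1)=[C:2]=[CH2:3].O=[C:9]=[O:7]`. The step drawn here, read from left to right, is a loss of carbon dioxide from a 4-alkylidene beta-lactone to an allene. The lactone ring holds four atoms: C2, the methylene carbon C3, the carbonyl carbon C9 and the ring oxygen O7. C2 carries no hydrogen; its three neighbours are the alkene carbon outside the ring, C3 and O7. C3 carries two hydrogens and stands between C2 and C9. C9 bears a doubly bonded oxygen outside the ring and has single bonds to C3 and O7. Two ring bonds break, C3-C9 and O7-C2, and these two share no atom. C3-C2 rises to a double bond, which gives the allene: C2 has a double bond on each side, and C3 is its methylene end. C9-O7 rises to a double bond, and C9 leaves with its two oxygens as carbon dioxide. No structure was relaxed in a solvent model: each such model acts on the gas-phase geometries as they are; barriers are told in electronic energy, at B3LYP-D3(BJ)/def2-SVP; each barrier stands above the reactant at its lowest located minimum. This step has a barrier of 45.0 kcal/mol in the gas phase and one of 41.4 kcal/mol in a conductor-like polarizable continuum model of acetonitrile, a shift of -3.6 kcal/mol with the change of medium. With 60 steps of this class counted, the shift of the barrier has -2.1 kcal/mol as its median and -3.6 kcal/mol to -0.5 kcal/mol as the span of eight in ten; this step, itself counted, lies at the lower edge of that span. Should a further step of the class come up, the class's rule gives that step's barrier in the conductor-like model of acetonitrile as the one in the gas phase less 2.1 kcal/mol, plus or minus 1.6 kcal/mol, the span's greatest distance from the median; that margin is on the change of medium alone; more than half of the median shift is margin here (1.6 kcal/mol of 2.1 kcal/mol): the direction carries to a further step, the size much less so. Carried out on this step, the rule gives 45.0 kcal/mol less 2.1 kcal/mol, that is 42.9 kcal/mol; computed in the conductor-like model of acetonitrile, the barrier is 41.4 kcal/mol, so that 1.5 kcal/mol lies between the two, inside the margin; had nothing been taken off, 3.6 kcal/mol would lie between the two.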